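Which bonds change in the two reactions below, and what does the calculation find for the height of each saddle point? The first reaction is `C[CH:14]1N[C:9]1(C=O)[CH3:13].[O:11]=[CH2:1]>>C[CH:14](N[C:9](C=O)=[CH2:13])[CH2:1][OH:11]`, and the second reaction is `C/[CH:3]=[CH:6]\N.C[NH:5][CH:10]=O>>C[C@H:3]([C@H:6](N)[CH:10]=O)[NH:5]C`.

The first reaction starts from a three-membered ring and formaldehyde. The ring holds C14, C9 and a nitrogen that bears a hydrogen. C14 carries a methyl group and a hydrogen. C9 carries a formyl group and a methyl group, C13, and H13 is one of the three hydrogens on C13. In formaldehyde C1 is double-bonded to O11.

Reading the two sides of the arrow atom by atom gives the changes. C14-C9 breaks, and the ring is open. C14-C1 forms, a new carbon-carbon bond that ties the formaldehyde carbon to the ring carbon bearing the methyl group. C13-H13 breaks and O11-H13 forms, which moves H13 from carbon to oxygen. C9-C13 rises to a double bond, and C1-O11 drops to a single bond. Two bonds form in this step and two break. The reacting atoms form a ring of six atoms at the transition state: walking round it from C14 one meets C1, O11, H13, C13, C9 and then C14 again.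

What stands at the end is an open chain. The nitrogen links C14 to C9, C14 carries a hydroxymethyl arm made of C1 and O11, and C9 carries the formyl group beside a methylene end, C13. A hydroxyl group and a carbon-carbon double bond are there that were absent at the start, and the three-membered ring and the carbonyl of formaldehyde are gone. The formyl group on C9 and the hydrogen on the nitrogen come through untouched.

Each barrier is counted from the separated molecules; all stand at ωB97M-V/def2-TZVP on geometries from B3LYP-D3(BJ)/def2-SVP in the gas phase. Zero-point and thermal terms come from a frequency calculation at B3LYP-D3(BJ)/def2-SVP, at 298.15 K. The first reaction's barrier in kcal/mol: electronic energy 57.2; with zero-point energy 57.1; enthalpy 55.8; free energy (harmonic, 1 atm) 68.8; free energy (low modes after Grimme, 1 M) 67.1.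

The second reaction starts from an alkene and a formamide. In the alkene C3 and C6 are joined by the double bond; C3 bears a methyl group and C6 bears an amino group. In the formamide N5 bears a methyl group and a hydrogen, and it is bonded to C10, the carbonyl carbon, which bears a hydrogen.

N5-C10 breaks, and the amide link is gone. C10-C6 forms and N5-C3 forms, so the fragments of the formamide add across the alkene, the carbonyl carbon on C6 and the nitrogen on C3. C6-C3 drops to a single bond. Two bonds form in this step and one breaks. The reacting atoms C10, C6, C3 and N5 form a ring of four atoms at the transition state.

At the end the carbon chain runs from C3 through C6 to C10. C10 is now an aldehyde carbon, C6 carries the amino group, and C3 carries the methyl group and N5, now part of a methylamino group. Both C3 and C6 are drawn with a defined configuration.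

The second reaction's barrier in kcal/mol: electronic energy 54.7; with zero-point energy 56.3; enthalpy 55.0; free energy (harmonic, 1 atm) 70.1; free energy (low modes after Grimme, 1 M) 68.1. At 298.15 K a move of the standard state from 1 atm to 1 M takes 1.9 kcal/mol (RT ln 24.46) off both free-energy barriers: two molecules become one saddle point in each reaction. The low modes' treatment after Grimme moves the first reaction's barrier by +0.2 and the second's by -0.1 kcal/mol in the last step, apart from the standard state.

The drawings have common ground. Each joins carbon to carbon, and each product is an open chain with an aldehyde group and an amine nitrogen. They part in much else. A carbon-carbon double bond is made in the first reaction and used up in the second reaction. A carbonyl is used up in the first reaction and carried over in the second reaction. A ring is opened in the first reaction, whereas the second reaction starts from open chains. Where do the bonds to hydrogen sit? H13 leaves C13 for O11. In the second reaction N5 keeps its hydrogen, and the hydrogens on C3, C6 and C10 stay where they are drawn.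

Set beside each other, in the first reaction a hydrogen is among the atoms whose bonds form or break, in the second reaction none is; both start from two molecules and end as one; the two are paired because their electronic barriers lie within 5.0 kcal/mol, their heavy atoms within three, they share no molecule and are not of one class. The first reaction's barrier is the higher by 2.5 kcal/mol in electronic energy; in free energy (low modes after Grimme, 1 M) no more than 1.0 kcal/mol lies between the two. Zero-point energy changes the first reaction's barrier less the second's by -1.7, the step to enthalpy by 0.0, the step to free energy by -2.1 and the last step by +0.3 kcal/mol: -3.5 kcal/mol in all, from +2.5 kcal/mol in electronic energy to -1.0 kcal/mol in free energy (low modes after Grimme, 1 M); a plus raises the first reaction's barrier against the second's. Of the four steps the step to free energy moves the gap most; that step leads in 42 of every 100 pairs of this kind (a hydrogen at the changing bonds in one reaction alone; both from two molecules to one) chosen as this one is, computed alike, in which one step leads at all. Going from enthalpy to free energy (harmonic, 1 atm) moves the second reaction's barrier by +15.1 and the first reaction's by +13.0 kcal/mol: the second reaction's step is the higher by 2.1 kcal/mol. Of the first reaction's step of +13.0 kcal/mol from enthalpy to free energy (harmonic, 1 atm), translation gives +10.5, rotation +4.3, the vibrations -1.8 kcal/mol. Of the second reaction's step of +15.1 kcal/mol from enthalpy to free energy (harmonic, 1 atm), translation gives +10.7, rotation +5.9, the vibrations -1.5 kcal/mol. 1.8 kcal/mol of what lies between the two steps comes from the motion of whole molecules (translation and rotation); in the vibrations the two steps differ by 0.5 kcal/mol or less; in 82 of 100 pairs of this kind in which this step leads the larger of the two differences comes from the motion of whole molecules. The zero-point step is the lower where a hydrogen is among the atoms whose bonds form or break, as in 67 of 100 pairs of this kind; here every pair of the kind is counted, whichever step leads, and only the two zero-point steps are compared.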